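In `C[B:7](C)[C@H:8]1[CH:3]=[CH:5][CH:6]=[C:2]1c1ccc(Br)cc1>>C[B:7](C)[C@@:2]1(c2ccc(Br)cc2)[CH:8]=[CH:3][CH:5]=[CH:6]1`, B7-C2 forms. B7-C8 breaks in the same step. The step drawn here, read from left to right, is a [1,5]-sigmatropic shift of a boryl group around a cyclopentadiene ring.

The reactant is a cyclopentadiene, a five-membered carbon ring with two double bonds, and it carries two substituents on neighbouring ring carbons. C8 is the saturated ring carbon. It holds one hydrogen and the boron atom B7, and with its two different ring neighbours it is a stereocentre as drawn. B7 bears two methyl groups besides C8, giving a three-coordinate boron. C2 is the ring carbon next door: it is doubly bonded to C6 and bears a para-bromophenyl group, with no hydrogen of its own. The other three ring atoms, C3, C5 and C6, each carry one hydrogen, and the reactant's second double bond lies between C3 and C5. Reading round the ring, the order is C8, C3, C5, C6, C2, and back to C8.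

B7 takes its two methyl groups along to C2, and the hydrogen on C8 stays where it is. The double bonds in the ring change places. C2-C6 drops to a single bond and C5-C3 drops to a single bond, while C8-C3 rises to a double bond and C6-C5 rises to a double bond. In the product C2 is the saturated ring carbon, bearing both the boron group and the para-bromophenyl group, and C8 is a ring carbon with one hydrogen in a double bond. The bromine and the aryl ring carry no bond change.

The geometries come from B3LYP-D3(BJ)/def2-SVP; the barriers, electronic energies in the gas phase, count from the reactant at its lowest located minimum. This step's barrier is 9.7 kcal/mol at B3LYP-D3(BJ)/def2-SVP and 10.4 kcal/mol at B3LYP-D3(BJ)/def2-TZVP: it moves by +0.7 kcal/mol. For that change the class's median is +0.7 kcal/mol over 44 steps computed alike; eight of ten lie between +0.3 kcal/mol and +0.8 kcal/mol; this step lies inside that span. Add the class's median to a barrier at B3LYP-D3(BJ)/def2-SVP: in eight of ten or more of these steps the sum lay within 0.4 kcal/mol of the barrier at B3LYP-D3(BJ)/def2-TZVP; on a next step of the class allow for as much. For this step too the sum came within the allowance: 10.4 kcal/mol, 0.0 kcal/mol from its barrier at B3LYP-D3(BJ)/def2-TZVP; taken as it is, the barrier at B3LYP-D3(BJ)/def2-SVP misses that at B3LYP-D3(BJ)/def2-TZVP by 0.7 kcal/mol; this step is one of the 44 steps counted.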